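Bonds to track in `Br[C:6]([CH:5]=[CH2:3])=[CH2:9].COC(=O)C[CH:7]=[O:8]>>COC(=O)C[C@H:7]1[CH2:3][CH:5]=[C:6](Br)[CH2:9][O:8]1`: C3-C7 forms and C9-O8 forms. C3-C5, C6-C9 and C7-O8 each drop to a single bond, and C5-C6 rises to a double bond. Reading the product ring off the drawing gives C7, C3, C5, C6, C9 and O8, six atoms, with bromine still on C6 and the ester side chain on C7. The step drawn here, read from left to right, is a hetero-Diels-Alder reaction of a diene with a heterodienophile. The path I am looking at is the endo one.

Note to self on what needs pinning down. How high is the climb to the saddle point, and counted from where? What happens to that number when the level changes on fixed structures? What does a continuum solvent do to it? Where does the step end up?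

The level is ωB97M-V/def2-TZVP//B3LYP-D3(BJ)/def2-SVP in the gas phase, the energies are given in electronic energy and a barrier is counted from the separated molecules, unless something else is named. The saddle point stands at a barrier of 24.0 kcal/mol in electronic energy above the separated molecules at ωB97M-V/def2-TZVP//B3LYP-D3(BJ)/def2-SVP in the gas phase. The two partners offer a second place to start: the complex they form, which is the minimum at the reactant end of the path. Counted from there, the climb comes out as a barrier of 27.6 kcal/mol in electronic energy above the complex of the two partners at ωB97M-V/def2-TZVP//B3LYP-D3(BJ)/def2-SVP in the gas phase.

How far apart do the two starting points lie on the level of the geometries themselves? Counted from the complex of the two partners the barrier in electronic energy at B3LYP-D3(BJ)/def2-SVP in the gas phase is 5.6 kcal/mol higher than counted from the separated molecules. The depth of the complex is no sharp number here: in a double-zeta basis close partners borrow each other's basis functions, and that lowers both the complex and the transition state by a few kcal/mol against the separated molecules.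

Next question: same structures, other levels, what does the barrier do? Side by side, keeping the structures of the saddle point and of the minima on both sides as B3LYP-D3(BJ)/def2-SVP gave them, the barrier in electronic energy above the separated molecules in the gas phase is 18.1 kcal/mol at B3LYP-D3(BJ)/def2-SVP, 17.0 kcal/mol at B3LYP-D3(BJ)/6-31G(d), 20.1 kcal/mol at M06-2X/6-31G(d), 16.3 kcal/mol at PBE0-D3(BJ)/def2-SVP and 24.0 kcal/mol at ωB97M-V/def2-TZVP. Written as shifts, for quick lookup, there are three to keep. One: with B3LYP-D3(BJ)/def2-SVP as the reference, B3LYP-D3(BJ)/6-31G(d)//B3LYP-D3(BJ)/def2-SVP gives a barrier, counted from the separated molecules, that is 1.1 kcal/mol lower, in electronic energy in the gas phase. Two: with B3LYP-D3(BJ)/def2-SVP as the reference, M06-2X/6-31G(d)//B3LYP-D3(BJ)/def2-SVP gives a barrier, counted from the separated molecules, that is 2.0 kcal/mol higher, in electronic energy in the gas phase. Three: with B3LYP-D3(BJ)/def2-SVP as the reference, PBE0-D3(BJ)/def2-SVP//B3LYP-D3(BJ)/def2-SVP gives a barrier, counted from the separated molecules, that is 1.8 kcal/mol lower, in electronic energy in the gas phase.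

Now the continuum solvents, four cases. To begin, going from the gas phase to a conductor-like polarizable continuum model of acetonitrile at B3LYP-D3(BJ)/def2-SVP, in electronic energy, raises the barrier, counted from the separated molecules, by 1.5 kcal/mol. The second case: going from the gas phase to the SMD (solvation model based on density) continuum model of acetonitrile at B3LYP-D3(BJ)/def2-SVP, in electronic energy, moves the barrier, counted from the separated molecules, by 0.9 kcal/mol: the two values count as about the same. The third case: going from the gas phase to a conductor-like polarizable continuum model of toluene at B3LYP-D3(BJ)/def2-SVP, in electronic energy, moves the barrier, counted from the separated molecules, by 0.8 kcal/mol: the two values count as about the same. The fourth case: going from the gas phase to the SMD (solvation model based on density) continuum model of toluene at B3LYP-D3(BJ)/def2-SVP, in electronic energy, moves the barrier, counted from the separated molecules, by 0.5 kcal/mol: the two values count as about the same.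

Where does the step lead? The path has a reaction energy that comes to -23.5 kcal/mol in electronic energy between the minima at the two ends of the path at B3LYP-D3(BJ)/def2-SVP in the gas phase. The step has a reaction energy that comes to -25.6 kcal/mol in electronic energy between the minima at the two ends of the path at ωB97M-V/def2-TZVP//B3LYP-D3(BJ)/def2-SVP in the gas phase.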